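`C[C:9]([CH3:7])=[C:4](C)[C:5](C#N)=[O:1]`

What can be read off the drawings? Two ketones differ in the group on C5: cyano in `C[C:9]([CH3:7])=[C:4](C)[C:5](=[O:1])C#N` and cyclopropyl in `C[C:9]([CH3:7])=[C:4](C)[C:5](=[O:1])C1CC1`. C5 carries O1, the atom that takes up H7, and C7, the atom that gives H7 away, sits at the other end of the chain C7, C9, C4, C5. The varied group therefore stands next to an atom that gains a bond, and on no atom that gains or loses one itself. Drawn in full, the step is `C[C:9]([CH3:7])=[C:4](C)[C:5](C#N)=[O:1]>>C[C:9](=[CH2:7])/[C:4](C)=[C:5](/C#N)[OH:1]` for the cyano member and `C[C:9]([CH3:7])=[C:4](C)[C:5](C1CC1)=[O:1]>>C[C:9](=[CH2:7])/[C:4](C)=[C:5](/C1CC1)[OH:1]` for the cyclopropyl member. H7-C7 breaks and H7-O1 forms. C7-C9 rises to a double bond, and C4-C5 rises to a double bond. C9-C4 drops to a single bond, and C5-O1 drops to a single bond.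

What could a group on C5 do to this step? The forecaster reasoned that a cyano group would pull electron density out of the carbonyl and leave O1 a poorer acceptor. Taken alone, that should raise the barrier of the cyano member. The forecaster argued that a cyclopropyl group would stabilize the ketone by conjugation and gain little in the enol. It reasoned that a cyano group would destabilize the ketone, and that the enol would be stabilized by hydroxyl and cyano, which it mistakenly took to be conjugated with each other through the new C4-C5 double bond; both sit on C5, so they are only cross-conjugated. The forecaster expected this effect on reactant and product to outweigh the weaker basicity of O1, and it expected the cyano member to have the lower barrier.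

The setting, unless another is named: electronic energy, ωB97M-V/def2-TZVP//B3LYP-D3(BJ)/def2-SVP, the gas phase, with a barrier measured from the reactant at its lowest located minimum. First the order of the two barriers: the blind forecast that the cyano member would have the lower barrier holds: the barrier in electronic energy above the reactant at its lowest located minimum at ωB97M-V/def2-TZVP//B3LYP-D3(BJ)/def2-SVP in the gas phase for the cyclopropyl member, 29.9 kcal/mol, is higher than that for the cyano member, 28.5 kcal/mol. How far apart do they stand? In the calculation, the barrier in electronic energy above the reactant at its lowest located minimum at ωB97M-V/def2-TZVP//B3LYP-D3(BJ)/def2-SVP in the gas phase of the cyano member lies 1.4 kcal/mol below that of the cyclopropyl member. As for the size of that gap, the blind forecast of 2.0 kcal/mol for the gap by which the cyano member would lie below the other, both barriers taken in electronic energy above the reactant at its lowest located minimum at ωB97M-V/def2-TZVP//B3LYP-D3(BJ)/def2-SVP in the gas phase, came out 0.6 kcal/mol too large, which counts as a hit.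

Does a group on C5 show up in the bonds to H7? The bond orders are of Wiberg's kind, in the IAO basis, at B3LYP-D3(BJ)/def2-SVP. The bond beside the change is H7-O1, and its partner is H7-C7. H7-C7 and H7-O1 are about equally far along at the transition state of the cyano member, and at the transition state of the cyclopropyl member, H7-C7 and H7-O1 are about equally far along. How do the two saddle points compare, distance by distance? The two members are about the same in the H7-O1 distance, the H7-C7 distance, the mean share of their change in bond order that the two forming and breaking bonds have made and the synchronicity, all at the transition state. Where on the path does each one stand? The transition state is central in both members.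

Where does each step end? The reaction energy in electronic energy between the reactant and the product, each at its lowest located minimum at ωB97M-V/def2-TZVP//B3LYP-D3(BJ)/def2-SVP in the gas phase for the cyano member, 5.8 kcal/mol, is lower than that for the cyclopropyl member, 11.6 kcal/mol. One check remains: what does the geometry's own level give for this pair of barriers? The barrier in electronic energy above the reactant at its lowest located minimum at B3LYP-D3(BJ)/def2-SVP in the gas phase for the cyclopropyl member, 26.5 kcal/mol, is higher than that for the cyano member, 25.3 kcal/mol.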